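In `CC(C)[C:7]1=[CH:11][CH2:3][CH:6]=[C:4](C)[CH2:9]1>>CC(C)[c:7]1[cH:11][cH:3][cH:6][c:4](C)[cH:9]1.[H][H]`, H3-H9 forms. H3-C3 breaks, and C9-H9 breaks too. The step drawn here, read from left to right, is a loss of dihydrogen from a cyclohexa-1,4-diene to an arene. The reactant `C[C:4]1=[CH:6][CH2:3][CH:11]=[C:7](C(C)C)[CH2:9]1` is a six-membered carbon ring, going round as C7, C11, C3, C6, C4, C9. C7-C11 and C6-C4 are its two drawn double bonds. C3 and C9 are the two ring methylene carbons, opposite each other across the ring, and each carries two hydrogens: H3 and another one on C3, H9 and another one on C9. C7 carries an isopropyl group, C4 a methyl group, and C11 and C6 one hydrogen each. C7 and C4 are the two neighbours of C9, with C11 and C6 as the two neighbours of C3. H3 and H9 start on different carbons and end up bonded to each other in dihydrogen, `[H][H]`. The other product, `C[c:4]1[cH:6][cH:3][cH:11][c:7](C(C)C)[cH:9]1`, is new in its ring: all six carbons now belong to one arene ring, and C3 and C9 each bear one hydrogen. The geometries come from B3LYP-D3(BJ)/def2-SVP; the barriers, electronic energies in the gas phase, count from the reactant at its lowest located minimum. 48.6 kcal/mol at B3LYP/def2-SVP, 46.2 kcal/mol at B3LYP-D3(BJ)/def2-SVP: this step's barrier moves by -2.4 kcal/mol between the two. Eight of ten of the 100 steps of its class computed alike show a move between -2.5 kcal/mol and -1.9 kcal/mol, with a median of -2.3 kcal/mol: this step lies inside that span. What carries over to a next step computed alike is the barrier at B3LYP/def2-SVP plus the class's median, with an allowance of 0.4 kcal/mol, as an estimate of the barrier at B3LYP-D3(BJ)/def2-SVP: it held in eight of ten or more of these steps. This step's own barriers, 48.6 kcal/mol at B3LYP/def2-SVP and 46.2 kcal/mol at B3LYP-D3(BJ)/def2-SVP, differ by 2.4 kcal/mol; with the median added the sum reads 46.3 kcal/mol and misses by 0.1 kcal/mol: within the allowance. This step is itself among the 100 steps counted.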